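In the reaction as drawn, `C[CH:4](C)[C:6](C)(C)[Se@:5](C)=[O:2]>>C[C:4](C)=[C:6](C)C.C[Se:5][OH:2]`, C4 carries two methyl groups and H4, and the neighbouring C6 carries two methyl groups and Se5. The step drawn here, read from left to right, is a selenoxide syn elimination. In the reactant `C[CH:4](C)[C:6](C)(C)[Se@:5](C)=[O:2]`, Se5 is bonded to C6, to a methyl group and, by a double bond, to O2. The product side holds two separate molecules. One is the hydrocarbon `C[C:4](C)=[C:6](C)C`, with two methyl groups on each of C4 and C6. The other is `C[Se:5][OH:2]`, in which Se5 carries a methyl group and a single bond to O2, and O2 carries the former H4. H4 passes from C4 to O2: H4-C4 breaks, and H4-O2 is a new bond. C6-Se5 breaks, which parts the selenium atom from the carbon skeleton. C4-C6, drawn single in the reactant, rises to a double bond. Both levels are run on one set of geometries, from B3LYP-D3(BJ)/def2-SVP; each reaction energy is taken between the separate, relaxed molecules of the two sides; the energies are electronic, in the gas phase. At B3LYP/def2-SVP this step's reaction energy is -10.8 kcal/mol; at B3LYP-D3(BJ)/def2-SVP it is -0.5 kcal/mol: a shift of +10.3 kcal/mol. Over 99 counted steps of this class, the median shift is +8.2 kcal/mol, with eight of ten between +6.4 kcal/mol and +11.7 kcal/mol; this step is among those counted and lies inside that span. Given a further step of the class, its reaction energy at B3LYP/def2-SVP plus 8.2 kcal/mol stands for the one at B3LYP-D3(BJ)/def2-SVP, usually to within 3.5 kcal/mol, that span's farthest reach from its median; the margin is on the shift between the two levels alone, not on how accurate either level is. This step by the rule: -10.8 kcal/mol plus 8.2 kcal/mol comes to -2.6 kcal/mol; at B3LYP-D3(BJ)/def2-SVP the calculation gives -0.5 kcal/mol; 2.1 kcal/mol apart, inside the margin.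

How often such an estimate holds was counted on some computed cases of the class; for further cases it may hold less often.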